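Which bonds have to be made and broken to get from the left side to the right side of `C/[N+:8]([CH2-:1])=[CH:4]/C#N.COC[CH:2]=[CH2:6]>>COC[C@@H:2]1[C@H:4](C#N)[N:8](C)[CH2:1][CH2:6]1`, and what does each molecule bring to them? As drawn, from left to right, this step is a 1,3-dipolar cycloaddition of an azomethine ylide to an alkene.

Two bonds form: C4-C2 and C1-C6. No pair of bonded atoms comes apart. The alkene double bond C2-C6 drops to a single bond. N8 carries a double bond on the left side and single bonds alone on the right side.

The azomethine ylide `C/[N+:8]([CH2-:1])=[CH:4]/C#N` is a chain of three atoms: C1, N8 and C4. C1 is a methylene end with a formal negative charge. N8 bears the formal positive charge and a methyl group. C4 bears one hydrogen and the cyano group. In the alkene `COC[CH:2]=[CH2:6]`, C6 is the terminal methylene end, and C2 bears one hydrogen and the methoxymethyl group.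

The product `COC[C@@H:2]1[C@H:4](C#N)[N:8](C)[CH2:1][CH2:6]1` has no formal charges. It is a saturated five-membered ring with one nitrogen atom. Its atoms run N8, C1, C6, C2, C4 and back to N8. C2 and C4 are its two stereocentres as drawn.

All energies are electronic energies in the gas phase; each reaction energy is taken between the separate, relaxed molecules of the two sides; only the level of the energy changes: the geometries are those of B3LYP-D3(BJ)/def2-SVP. For this step the calculation gives a reaction energy of -60.3 kcal/mol at B3LYP-D3(BJ)/def2-SVP and of -53.7 kcal/mol at B3LYP-D3(BJ)/def2-TZVP: the reaction energy shifts by +6.6 kcal/mol. Among the 449 steps counted for this class, the shift has a median of +6.7 kcal/mol, eight of ten from +5.9 kcal/mol to +8.0 kcal/mol; this step is among those counted and lies inside that span. For a further step in this class, the class's rule gives its reaction energy at B3LYP-D3(BJ)/def2-TZVP as the one at B3LYP-D3(BJ)/def2-SVP plus 6.7 kcal/mol, usually to within 1.3 kcal/mol, as far as that span reaches from the median; such a margin covers the move from one level to the other and says nothing of the error left at the second. Applied to this step, the rule turns -60.3 kcal/mol into -53.6 kcal/mol (plus 6.7 kcal/mol); the value computed at B3LYP-D3(BJ)/def2-TZVP is -53.7 kcal/mol; the difference, 0.1 kcal/mol, is inside the margin.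

How often such an estimate holds was counted on some computed cases of the class; for further cases it may hold less often.

On the same geometries the more reliable ωB97M-V/def2-TZVP gives this step a reaction energy of -66.9 kcal/mol.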